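`C/[CH:6]=[N+:1]1\CCC(=O)[N-:4]1.C[CH:3]=[O:2]`

Notes for myself on this step, starting from the drawing. The left partner has a methyl group and one hydrogen on C6, and C6 is double-bonded to N1. N1 holds the formal plus charge, and besides C6 it is bonded to N4 and to a methylene group. N4 holds the formal minus charge, and its other neighbour is the ring carbonyl carbon. Going round from that carbonyl carbon, two methylene groups lead back to N1. That ring has five atoms. On the other partner, C3 carries a methyl group and one hydrogen and is double-bonded to O2. So each reacting carbon has a methyl group on it, and N4 has a carbonyl group next door.

The full step: `C/[CH:6]=[N+:1]1\CCC(=O)[N-:4]1.C[CH:3]=[O:2]>>C[C@@H:6]1[N:1]2CCC(=O)[N:4]2[O:2][C@H:3]1C`.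

As drawn, from left to right, this step is a 1,3-dipolar cycloaddition of an azomethine imine to a carbonyl group. This way round is one of two ways in which these two partners could add; calculation alone does not settle which way such partners take in an experiment.

Now what the drawing demands. Two bonds form, C6-C3 and N4-O2. C6-N1 drops to a single bond. C3-O2 drops to a single bond. In the product `C[C@@H:3]1[O:2][N:4]2C(=O)CC[N:1]2[C@H:6]1C` both nitrogens are neutral, and a new ring closes through C6, N1, N4, O2 and C3. The old ring stays in place, joined to the new one through the two nitrogens. This path runs through the exo transition state.

Here the level is B3LYP-D3(BJ)/def2-SVP in the gas phase, energies are told in electronic energy and a barrier is measured from the complex of the two partners, save where something else is named. Bond orders are Wiberg bond orders in the IAO basis.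

Watch the atoms C6, C3, N4 and O2 along the path. The point at 26% of the stretch of the path in which the bonds change has an electronic energy at B3LYP-D3(BJ)/def2-SVP in the gas phase of 17.2 kcal/mol above the complex of the two partners, with 2.30 Å for C6-C3 (bond order 0.16), 2.41 Å for N4-O2 (0.08).

Where does the transition state lie? The transition state lies at 62% of the stretch of the path in which the bonds change.

How high is it? The calculation gives a barrier of 27.6 kcal/mol in electronic energy above the complex of the two partners at B3LYP-D3(BJ)/def2-SVP in the gas phase. Next to that stands a barrier of 28.5 kcal/mol in electronic energy above the complex of the two partners at ωB97M-V/def2-TZVP//B3LYP-D3(BJ)/def2-SVP in the gas phase. The path runs in one stage.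

Do the two new bonds change together or one after the other? Along the path N4-O2 lags behind C6-C3.

Where along the path does each of the two reach the middle of its change? C6-C3 has made half of its change by 50% of the stretch of the path in which the bonds change, and N4-O2 has made half of its change by 71% of that stretch.

How far have the two forming bonds come at the transition state? Early or late is judged here by the bond orders: on average the two forming bonds have come 55% of their way at the transition state (early under 40%, late over 60%), which makes it central; the place on the way, in per cent of the stretch, is a second measure.

Now look again at C6-C3 and N4-O2. The point at 98% of the stretch of the path in which the bonds change has an electronic energy at B3LYP-D3(BJ)/def2-SVP in the gas phase of 25.0 kcal/mol above the complex of the two partners, with 1.58 Å for C6-C3 (bond order 0.92), 1.65 Å for N4-O2 (0.73). Between the two ends of the path the calculation puts a reaction energy of 23.9 kcal/mol in electronic energy between the minima at the two ends of the path at B3LYP-D3(BJ)/def2-SVP in the gas phase. With the geometries unchanged, a better level, ωB97M-V/def2-TZVP, gives this step a reaction energy of +16.5 kcal/mol.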